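Student: Propene and formyl hydrazine can add to each other in two orientations; which bonds change in each, and how high is each barrier?

Let us begin with what the drawings show. The alkene is `C[CH:7]=[CH2:5]`. C5 is the terminal methylene carbon, and C7 is the internal carbon that bears the methyl group. The other reactant is `N[NH:3][CH:1]=O`. C1 is the formyl carbon, with a doubly bonded oxygen and one hydrogen. N3 is bonded to C1, to a hydrogen and to the amino group.

In both channels N3-C1 breaks, and its two atoms go to the two carbons of the alkene. C7-C5 is drawn double in the reactant and single in the product. The four reacting atoms make a ring of four at the saddle point. The fork lies in the orientation. In channel 2 C5-C1 forms and C7-N3 forms, which gives `C[CH:7]([CH2:5][CH:1]=O)[NH:3]N`. In channel 1 C7-C1 forms and C5-N3 forms, which gives `C[C@H:7]([CH:1]=O)[CH2:5][NH:3]N`.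

What would one say from the structures alone? A forecaster who saw no numbers expected a strongly polarised saddle point. It reasoned that C1 would be the electrophilic atom of the breaking bond and that N3 would be the nucleophilic one. The forecaster argued that the alkene's pi electrons would be drawn toward C1 from the terminal carbon, so that positive character would build on C7, where the methyl group could donate into it. For channel 1 the forecaster pictured the deficit on the unsubstituted C5, where the methyl group could give no help. The forecaster expected that channel 2 would have the lower barrier, and it guessed a size for the gap.

Now the saddle points themselves. Channel 2 shows lengths of 1.86 Å for C5-C1 and 2.04 Å for C7-N3 and 1.56 Å for N3-C1 at the transition state of channel 2. Channel 1 shows lengths of 1.93 Å for C7-C1 and 1.98 Å for C5-N3 and 1.56 Å for N3-C1 at the transition state of channel 1. Before anything is said on charges or on how far a bond has come, a word on definitions: the charges are IAO charges and the bond orders are of Wiberg's kind, in the IAO basis, at B3LYP-D3(BJ)/def2-SVP on the data set's geometries. On what the two share: the two channels are about the same in the N3-C1 distance and the charge on C1, all at the transition state. On the position of each saddle point between its two sides: the transition state is central in both channels.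

The forecaster's argument was about charge on the alkene carbons, and that is the place to look next. In channel 2 the calculation gives a charge of 0.05 e on C7 at the transition state of channel 2 and a charge of -0.38 e on C5. In channel 1 it gives a charge of -0.23 e on C7 at the transition state of channel 1 and a charge of -0.11 e on C5. On the nitrogen: the charge on N3 at the transition state of channel 1, -0.22 e, is more positive than that at the transition state of channel 2, -0.25 e. On the two new bonds of channel 2: at the transition state of channel 2, C5-C1 is further along than C7-N3. Set against the breaking bond, C5-C1 is further along than N3-C1 at the transition state of channel 2.

Now the energies, and first their convention: the level is B3LYP-D3/TZVP in the gas phase and the energies are given in electronic energy, unless something else is named; a barrier is counted from the separate reactants, each as the data set optimised it on its own. The energies are the RGD1 data set's own, at B3LYP-D3/TZVP; the set assigned each saddle point to its reaction with a trained classifier and reports no path followed from any of them at a DFT level; bond orders and charges are ours, at B3LYP-D3(BJ)/def2-SVP on the data set's geometries. On the two product sides, the calculation gives that the reaction energy in electronic energy at B3LYP-D3/TZVP in the gas phase (between the molecules of the two sides, each as the data set optimised it on its own) on channel 2, -2.2 kcal/mol, is lower than that on channel 1, -0.6 kcal/mol.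

On which barrier is which: the blind forecast that channel 2 would have the lower barrier holds: the barrier in electronic energy at B3LYP-D3/TZVP in the gas phase (above the separate reactants, each as the data set optimised it on its own) on channel 2, 51.0 kcal/mol, is lower than that on channel 1, 54.0 kcal/mol. By the calculation, the barrier in electronic energy at B3LYP-D3/TZVP in the gas phase (above the separate reactants, each as the data set optimised it on its own) of channel 2 lies 3.0 kcal/mol below that of channel 1. In the calculation's terms, channel 2 is favoured over channel 1, of the channels that the data set holds from this reactant. On the size of the gap: the blind forecast of 4.0 kcal/mol for the gap by which channel 2 would lie below the other, both barriers taken in electronic energy at B3LYP-D3/TZVP in the gas phase (above the separate reactants, each as the data set optimised it on its own), came out 1.0 kcal/mol too large, which counts as a hit.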